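`Br[c:9]1o[cH:7][cH:1][cH:3]1.C=C[CH:4]=[O:2]`

Bromine sits on C9 of the furan ring in `Br[c:9]1o[cH:7][cH:1][cH:3]1`, and C9 is also bonded to the ring oxygen and to C3. The other carbon next to the ring oxygen, C7, carries a hydrogen, as do C1 and C3, and bromine is the ring's one substituent. The five ring atoms run C9, C3, C1, C7 and the oxygen. The partner is acrolein, `C=C[CH:4]=[O:2]`, an aldehyde. Its carbonyl carbon C4 is doubly bonded to O2 and carries one hydrogen and a vinyl group. The reacting atoms of the furan are thus the four ring carbons, and those of the aldehyde are C4 and O2.

C9-C4 forms between the bromine-bearing ring carbon and the carbonyl carbon, and C7-O2 forms between the hydrogen-bearing ring carbon and the carbonyl oxygen. In the same step C4-O2 drops to a single bond, C9-C3 drops to a single bond, C1-C7 drops to a single bond, and C3-C1 rises to a double bond. At the transition state of this endo path, the reacting atoms form a ring of six atoms.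

The product `C=C[C@H:4]1[C@:9]2(Br)O[C@@H:7]([CH:1]=[CH:3]2)[O:2]1` is bicyclic. Its six-membered ring runs C9, C4, O2, C7, C1 and C3, and the former furan oxygen bridges C9 and C7. Bromine stays on C9, which now carries four single bonds: to bromine, the bridging oxygen, C3 and C4. The vinyl group stays on C4, next to C9, and C4 also holds O2 and its hydrogen. C7 keeps its hydrogen and is bonded to two oxygens, the bridging one and O2.

For this reaction's class there is a card, counted over 33 reactions that we computed ourselves; as drawn, each is a hetero-Diels-Alder reaction of a diene with a heterodienophile, and each has a path that joins its two ends; all of them are computed here along the path that takes the endo approach, and pair a furan with an aliphatic aldehyde. The level is ωB97M-V/def2-TZVP//B3LYP-D3(BJ)/def2-SVP in the gas phase, the energies are electronic, and a barrier counts from the separated molecules. The card's median barrier is 26.1 kcal/mol, and eight of ten of its barriers lie between 14.3 kcal/mol and 28.6 kcal/mol. The card's test on itself: each member is left out in turn and given the median of the others; the mean absolute error is 4.6 kcal/mol, and 42% of the estimates lie within two kcal/mol. This reaction's own estimate, made without it, is 26.3 kcal/mol. Computed for this reaction itself, the barrier is 24.7 kcal/mol. This barrier lies inside the span in which eight of ten of the card's barriers lie. The estimate came out 1.6 kcal/mol too high, a miss smaller than the card's mean error of 4.6 kcal/mol. At the saddle point, for C9-C4 the card's middle eight tenths run from 1.83 Å to 1.95 Å, the card's estimate is 1.87 Å, the calculated length 1.95 Å; for C7-O2 the card's middle eight tenths run from 1.90 Å to 2.07 Å, the card's estimate is 1.98 Å, the calculated length 1.89 Å. Judged by how far the bond changes have come, the transition state is central.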